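`c1c[n:9][c:7]([N:2]=[N+:8]=[N-:5])cn1>>c1c[n:9]2[n:5][n:8][n:2][c:7]2cn1`

`Clc1c[n:9][c:7]([N:2]=[N+:8]=[N-:5])cn1>>Clc1c[n:9]2[n:5][n:8][n:2][c:7]2cn1`

The two reactions drawn here belong to one class: read from left to right, each is an azide-tetrazole ring closure.

One group is swapped between the two: the hydrogen member has a hydrogen on the ring carbon straight across from C7, and the chloro member has a chlorine on that carbon. Each reactant is a pyrazine, a six-membered ring with two nitrogens facing each other, N9 and an unlabelled one. C7 stands next to N9 and carries the azide chain, bound through N2, with the atoms linked in the order N2, N8, N5. N8 has the formal plus charge and N5 the formal minus charge. In both members the one new bond is N9-N5: the terminal nitrogen of the chain closes onto the ring nitrogen next door. Nothing breaks in the drawing. C7-N2 gains double-bond character. The changed group stands on neither reacting atom and on no neighbour of one: its ring carbon is two bonds from N9 and three from C7. Each product has two fused rings: a tetrazole of five atoms, N9, N5, N8, N2 and C7, shares N9 and C7 with the six-membered ring. The products carry no formal charges, and the hydrogen or the chlorine stays on its carbon.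

The two barriers have one kind of zero: the reactant at its lowest located minimum; the geometries come from B3LYP-D3(BJ)/def2-SVP for both levels; every barrier below is an electronic energy in the gas phase; a gap is called only where it is larger than 1.0 kcal/mol.

At B3LYP/def2-SVP the barrier is 22.2 kcal/mol for the hydrogen member and 23.8 kcal/mol for the chloro member: the hydrogen member has the lower one, by 1.6 kcal/mol.

At B3LYP-D3(BJ)/def2-SVP, the hydrogen member has a barrier of 21.6 kcal/mol and the chloro member one of 23.2 kcal/mol: the hydrogen member has the lower one, by 1.6 kcal/mol.

From B3LYP/def2-SVP to B3LYP-D3(BJ)/def2-SVP the hydrogen member's barrier moves by -0.6 kcal/mol and the chloro member's by -0.6 kcal/mol: taken as the chloro member's barrier less the hydrogen member's, the gap is +1.6 kcal/mol before the change and after, no move to the tenth.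

Taking the counted pairs of the class together, 424 pairs of 368 reactions, a single barrier moves by a median of 0.6 kcal/mol, the gap of a pair by a median of 0.1 kcal/mol, signs left aside; eight of ten gaps keep within 0.1 kcal/mol; where the gap is called at B3LYP/def2-SVP, in 86 pairs, the order holds at B3LYP-D3(BJ)/def2-SVP in 79, turns in none and is too close to call in 7; this pair is among those counted.

When a further pair of the class is taken up, take the gap at B3LYP/def2-SVP as the estimate of the gap at B3LYP-D3(BJ)/def2-SVP, usually to within 0.1 kcal/mol; the barriers themselves move at least twice as far: 0.6 kcal/mol in the median against 0.1 kcal/mol; none of these numbers says how accurate either level is.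

Worked on this pair: a move of 0.0 kcal/mol, within the 0.1 kcal/mol that eight of ten keep; and the order stands: the lower barrier is the hydrogen member's at B3LYP/def2-SVP and at B3LYP-D3(BJ)/def2-SVP.

How often such an estimate holds was counted on some computed cases of the class; for further cases it may hold less often.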